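What could the forecaster see? It had the drawn structures, the bonds that change, the level and the medium, and it had no number of the calculation. The step as drawn is `C[S@@:4](=O)[O:6][CH2:5][C:9]#[C:1]c1cccc(Cl)c1>>C[S@@:4](=O)(=[O:6])[C:1](c1cccc(Cl)c1)=[C:9]=[CH2:5]`. As drawn, from left to right, this step is a [2,3] rearrangement of a propargyl sulfinate to an allenyl sulfone.

What can be trusted before any calculation? Only the drawing. On the left, S4 carries a methyl group, a doubly bound oxygen and O6. O6 is bonded to the methylene carbon C5, C5 is bonded to C9, and C9 is tied by a triple bond to C1, which bears the chlorinated aryl ring. On the right, C1 holds S4 and the aryl ring, C9 is the middle carbon of the allene, and C5 is its methylene end. So C1-S4 forms and C5-O6 breaks. O6-S4 and C9-C5 rise to double bonds in the drawing, and C1-C9 is drawn triple on the left and double on the right.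

Everything past the drawing is expectation, and it belongs to the forecaster. The forecaster reasoned that the new sulfur-oxygen double bond and the aryl-conjugated allene should make the step clearly downhill. It reasoned that such a step should reach its transition state before the geometry looks like the product. It argued that five atoms must fold into place, and it concluded that the transition state should be central. The forecaster judged the forming carbon-sulfur bond long and soft, and it guessed a length for it on that footing. It thought the breaking carbon-oxygen bond stronger and shorter, and it expected a stretch well beyond the normal length, short of cleavage. The forecaster pictured gentle heating as enough for this step, and it inferred a barrier from that.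

Each of these claims needs a number before anyone may lean on it. What has to be known first is the energy. What follows is electronic energy at ωB97M-V/def2-TZVP on geometries from B3LYP-D3(BJ)/def2-SVP in the gas phase wherever nothing else is named, with each barrier counted from the reactant at its lowest located minimum. What separates the two ends of the step? The step comes with a -11.2 kcal/mol reaction energy in electronic energy between the separate, relaxed molecules of the two sides at ωB97M-V/def2-TZVP//B3LYP-D3(BJ)/def2-SVP in the gas phase. The end points leave the climb open. How high is the top? The calculation gives a barrier in electronic energy above the reactant at its lowest located minimum at ωB97M-V/def2-TZVP//B3LYP-D3(BJ)/def2-SVP in the gas phase that comes to 27.9 kcal/mol. The blind forecast of 27.0 kcal/mol for the barrier in electronic energy above the reactant at its lowest located minimum at ωB97M-V/def2-TZVP//B3LYP-D3(BJ)/def2-SVP in the gas phase was 0.9 kcal/mol too low, which counts as a hit.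

A barrier alone leaves open what the top looks like. What has to be known next is where each changing bond stands there. The path carries the bond that forms to C1-S4 measuring 1.83 Å at the product end of the path. The optimised structure of the saddle point has C1-S4 measuring 1.95 Å at the transition state. The forecast of 2.45 Å for C1-S4 was 0.50 Å too long. The bond that breaks starts from C5-O6 measuring 1.43 Å at the reactant end of the path. In the same structure the calculation has C5-O6 measuring 1.60 Å at the transition state. The forecast of 2.05 Å for C5-O6 was 0.45 Å too long.

A length is one measure of a bond, and a sceptic wants a second one. By bond order is meant the Wiberg bond order in the IAO basis, by charge the IAO charge, at B3LYP-D3(BJ)/def2-SVP. The bond that forms shows a C1-S4 bond order of 0.60 at the transition state, and the bond that breaks shows a C5-O6 bond order of 0.70. Three further bonds give a C9-C5 bond order of 1.22, an O6-S4 bond order of 0.87 and a C1-C9 bond order of 1.97.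

What of the charges, taken atom by atom? The sulfur starts from S4 with a charge of 1.24 e at the reactant end of the path and arrives at S4 with a charge of 1.66 e at the transition state. The alkyne end starts from C1 with a charge of -0.02 e at the reactant end of the path and arrives at C1 with a charge of -0.20 e at the transition state.

What remains is the look of the transition state, and that needs a measure of progress along each bond. C1-S4 stands at 84% of its change in bond order, and C5-O6 stands at 25% of its change in bond order. At the transition state, C5-O6 is less advanced than C1-S4. The two forming and breaking bonds have made 54% of their change in bond order on average at the transition state. How many stages does the path have? The path has a single stage. And where on that path does the top stand? The blind forecast that the transition state would be central holds: the transition state is central.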